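`CC[C:5](C[CH2:8][OH:6])=[O:3]`

An ethyl group and the carbonyl oxygen O3 sit on C5, the hydroxyl group O6-H6 and two hydrogens, one of them H8, sit on C8, and one methylene links C5 to C8 in `CC[C:5](C[CH2:8][OH:6])=[O:3]>>CC[CH:5](C[CH:8]=[O:6])[OH:3]`. The steps classed with this one are steps that start from one molecule, taken from two public data sets and computed anew; they share one pattern of bonds with it: a carbon-hydrogen bond forms, a hydrogen-oxygen bond forms, a carbon-hydrogen bond breaks, a hydrogen-oxygen bond breaks, a carbon-oxygen single bond becomes a double bond and a carbon-oxygen double bond becomes a single bond. The class takes in which changing bonds share an atom and leaves out all else in a structure; in size the members go up to 10 non-hydrogen atoms. The reactant is a ketone with a primary alcohol at the end of its chain. Neither C5 nor C8 bears a further heteroatom, and the chain holds no other unsaturated group. In the step, C8-H8 breaks and C5-H8 forms, and O6-H6 breaks and O3-H6 forms. C5-O3 drops to a single bond, and C8-O6 rises to a double bond. At the saddle point the reacting atoms C5, O3, H6, O6, C8 and H8 form a ring of six atoms. The product is a hydroxy aldehyde: C8 is now an aldehyde carbon, bearing O6 and one hydrogen, and C5 is now a secondary alcohol carbon, bearing the former H8 and the hydroxyl group O3-H6. Measured from the minimum at the reactant end of the path, the two barriers share one level, B3LYP-D3(BJ)/def2-SVP, which also gave geometries and harmonic frequencies; the gas counts as ideal, 1 atm, 298.15 K; in this class one molecule passes through the saddle point. A free energy of activation holds more than the electronic barrier: the changes in zero-point energy and thermal enthalpy, and the entropy change times minus the temperature. In electronic energy the barrier is 56.4 kcal/mol, in free energy 52.7 kcal/mol: this step's correction comes to -3.7 kcal/mol. 76 steps of the class are counted: their median correction is -3.2 kcal/mol, and four of five run from -4.3 kcal/mol to -2.5 kcal/mol; this step's correction lies inside that range. On a further step of the class take 3.2 kcal/mol off the electronic barrier and keep a margin of 1.1 kcal/mol: that held in at least four of five counted steps. Checked on this step itself: 53.2 kcal/mol from the rule, 52.7 kcal/mol from the calculation, a distance of 0.5 kcal/mol, inside the margin.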